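`CCOc1ccc[n:8]c1.C[C:2]1(C(F)(F)F)[O:4][O:7]1`

Take the bonds that have to be made and broken among N8, O4, O7 and C2 in this reaction: `CCOc1ccc[n:8]c1.C[C:2]1(C(F)(F)F)[O:4][O:7]1>>CCOc1ccc[n+:8]([O-:4])c1.C[C:2](C(F)(F)F)=[O:7]`. The step drawn here, read from left to right, is an oxidation of a pyridine at nitrogen to its N-oxide by a dioxirane. What do you have on the left? One partner is a pyridine, a six-membered ring of five carbons and one nitrogen, with an ethoxy group on one of the ring carbons. That nitrogen is N8: it has two ring carbons as neighbours and no formal charge, and one ring carbon separates it from the carbon with the ethoxy group. The other partner is a three-membered ring of one carbon and two oxygens. Its carbon, C2, carries a methyl group and a trifluoromethyl group, and its oxygens, O4 and O7, are bonded to C2 and to each other. And on the right? One product is the pyridine with O4 bonded to N8; N8 has a formal plus charge, O4 has a formal minus charge, and N8 is the one neighbour of O4. The other product is a ketone, with the methyl and trifluoromethyl groups on its carbonyl carbon C2 and with O7 as its carbonyl oxygen. Which bond is new? N8-O4 forms. Which are gone? O4-O7 breaks and O4-C2 breaks, and O4 passes from the ring to N8. O7-C2 rises to a double bond. Reaction energies are differences between the separate, relaxed molecules of the two sides; the comparison is of electronic energies in the gas phase; the two levels differ in how the energy is computed, not in the structures: the geometries are those of B3LYP-D3(BJ)/def2-SVP. From B3LYP-D3(BJ)/def2-SVP to ωB97M-V/def2-TZVP this step's reaction energy goes from -34.5 kcal/mol to -28.5 kcal/mol: the reaction energy shifts by +6.0 kcal/mol. Over 36 counted steps of this class, the same change of level shifts the reaction energy by +6.8 kcal/mol in the median, by +6.2 kcal/mol to +7.7 kcal/mol in eight of ten; among those counted, this step lies under that span. On a further step of the class, the reaction energy at ωB97M-V/def2-TZVP is estimated as the one at B3LYP-D3(BJ)/def2-SVP plus 6.8 kcal/mol, with a margin of 0.9 kcal/mol, that span's farthest reach from its median; it is the shift's spread that the margin measures: how near either level comes to the true value is another matter. Applied to this step, the rule turns -34.5 kcal/mol into -27.7 kcal/mol (plus 6.8 kcal/mol); the calculation at ωB97M-V/def2-TZVP has -28.5 kcal/mol, a gap of 0.8 kcal/mol, inside the margin; if the 6.8 kcal/mol is left out, the gap comes to 6.0 kcal/mol; since the margin is the span's longer side, a step beyond the end nearer the median can still lie inside it.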